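`c1(c(C(F)(F)F)cccc1)-c1cc2c(cc1)[nH]c(n2)/C=[CH:9]/[CH:7]1[CH2:1][CH2:8][C:2]([CH2:4][CH2:6]1)([F:3])[F:5]`

A: The part that moves is the saturated ring C2-C4-C6-C7-C1-C8 of this molecule: `c1(c(C(F)(F)F)cccc1)-c1cc2c(cc1)[nH]c(n2)/C=[CH:9]/[CH:7]1[CH2:1][CH2:8][C:2]([CH2:4][CH2:6]1)([F:3])[F:5]`

B: What supplied the energies and the shapes?

A: Behind both energies and geometries stands a neural network potential, OrbMol v2.

B: Both fluorines, F3 and F5, sit on C2, and C7 carries C9, the first carbon of the alkene arm that runs to the benzimidazole.

A: The ring atoms C4 and C8 flank C2, while C6 and C1 flank C7, and those flanking carbons are plain methylene groups. The aryl ring with its trifluoromethyl group hangs on the far side of the benzimidazole, well away from the moving ring.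

B: And the motion itself?

A: What happens here is a cyclohexane ring moving out of its chair.

B: Which chair does the path leave?

A: The chair is the one in which F5 on C2 is equatorial, F3 on C2 is axial and C9 on C7 is axial. The path starts from this chair, which need not be the lower one.

B: Where does the path stop?

A: The two minima are a chair and a boat-like form. The other chair lies beyond this step and was not calculated.

B: The forecaster saw only the drawing and the motion. It reasoned that the arm on C7 stood axial, in the less favoured chair, and met the axial hydrogens on C4 and C8, which lifted the starting point somewhat. The arm was slim and flat at its first carbon, the forecaster judged, so the penalty stayed modest and much of it would vanish once the ring twisted, which trimmed both the barrier and the end-minus-start gap against the bare ring. The fluorines on C2 sat across the ring from C7 and never touched the arm, so their role seemed electronic and geometric: wider angles at the neighbouring carbons (a mistake, as the ring angle widens at C2 itself) and shorter bonds at C2 made the ring softer to torsion. The forecaster also reasoned that the difluoro carbon carried no hydrogens to eclipse and tolerated eclipsing better than a methylene, which would ease the barrier if it lay near the flattened part of the half-chair-like transition state. It then took the bare ring's figures for the climb and the twist-boat and subtracted both corrections. The benzimidazole and aryl parts looked remote, and it gave them no role.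

A: Now the calculation. Values are gas-phase electronic energy, counted from the first minimum. Going from the chair to the top costs a 9.1 kcal/mol barrier. The path was followed from one initial conformer.

B: And the end of the step?

A: The end lies 4.8 kcal/mol above the start. The boat-like form sits behind a return barrier of 4.3 kcal/mol.

B: How does the ring shape read along the path?

A: The total pucker of the ring is 0.55 Å in the chair, 0.57 Å at the top and 0.73 Å in the boat-like form.

B: What stands behind those energies?

A: The potential was trained to match ωB97M-V/def2-TZVPD.

B: How did the forecast fare?

A: The forecast of 9.0 kcal/mol for the barrier turned out 0.1 kcal/mol too low. On the end minus the start the forecaster said 4.0 kcal/mol, which is 0.8 kcal/mol too low.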